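`O=C(Nc1ccccc1NC(=O)c1cc(c(cc1)C)Cl)O[CH2:9][CH:8]1[CH2:1][CH2:7][N:4]([CH2:5][CH2:3]1)[c:2]1[cH:6]cncc1`

A pyridine ring sits on N4, joined through C2 at the position opposite its own ring nitrogen, and C9 hangs from C8 as a methylene carrying a carbamate oxygen. Beyond that carbamate lies a benzene ring, and an amide at the neighbouring ring carbon leads to a second benzene ring bearing chlorine and methyl groups. The whole molecule is `O=C(Nc1ccccc1NC(=O)c1cc(c(cc1)C)Cl)O[CH2:9][CH:8]1[CH2:1][CH2:7][N:4]([CH2:5][CH2:3]1)[c:2]1[cH:6]cncc1`. The atoms in motion are C1, C7, N4, C5, C3 and C8, which together make up the entire ring. The step is a piperidine ring moving out of its chair. C9 on C8 is equatorial in the starting chair. A neural network potential named OrbMol v2 provided both geometries and energies.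

The forecaster, given only the drawing and the motion, began at N4, judging that its lone pair was drawn strongly into the electron-poor pyridine ring and left that nitrogen almost flat. It reasoned that this corner already resembled part of a half-chair and had shed much of the torsional strain about C7-N4 and N4-C5. It therefore placed both the climb out of the chair and the penalty for the twist form somewhat below those of a saturated carbon ring. It expected the pyridine ring to hold its conjugation by staying near coplanar with the substituent plane at N4, while its ortho hydrogens pressed on those of C5 and C7 in a way that barely changed along the path. At C8 it judged that the C9 arm could stay roughly pseudo-equatorial in the twist form, adding little unless the path forced a flagpole-like position, which the flexible chain could avoid. It took the long amide tail to be remote, a passenger that would follow along without forming any new contact able to stabilise the end form.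

The two minima are a chair and a boat-like form. The potential was built to copy ωB97M-V with def2-TZVPD. Readings at the nitrogen and around the ring trace that motion. The angle sum at N4 moves from about 345° through 360° in the transition state to about 360°. In the chair the ring's puckering amplitude is 0.56 Å, at the transition state 0.60 Å, in the boat-like form 0.74 Å. At the saddle point the twist about N4-C2 (zero when flat) comes to about 10°.

Barriers count from the starting form, as gas-phase electronic energy. The step crosses a 4.1 kcal/mol barrier. The path was traced from one starting conformer. The second minimum sits 1.4 kcal/mol above the first. The profile gives 2.7 kcal/mol for the reverse step. The forecast now meets the calculation on each energy. For the barrier the guess was 9.5 kcal/mol, 5.4 kcal/mol too high. On end minus start the forecaster offered 4.5 kcal/mol, which is 3.1 kcal/mol too high. The opposite chair lies beyond this step and was left out.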